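`C[C@@H:4]([C:9](C=O)=[O:6])[Si:7](C)(C)C`

Reactant first: C4 carries a methyl group, a hydrogen and the trimethylsilyl group, and Si7 bears three methyl groups. The neighbour of C4 is C9, a carbonyl carbon with O6 on it and an aldehyde group on its far side, so two carbonyl groups sit side by side. The step as drawn: `C[C@@H:4]([C:9](C=O)=[O:6])[Si:7](C)(C)C>>C/[CH:4]=[C:9](\C=O)[O:6][Si:7](C)(C)C`. As drawn, from left to right, this step is a 1,3-shift of a silyl group from carbon to oxygen. Si7-O6 forms and Si7-C4 breaks; in the drawing C4-C9 rises to a double bond and C9-O6 drops to a single bond.

The forecaster reasoned that swapping a silicon-carbon bond for a much stronger silicon-oxygen bond would pay for trading a carbonyl pi bond for a weaker carbon-carbon pi bond. It reasoned that the two adjacent carbonyl groups would repel each other in the reactant. The forecaster mistakenly thought that the product should gain from the enol ether oxygen spreading its lone pair toward the aldehyde; with that oxygen and the aldehyde both on C9, the lone pair spreads onto C4 instead. The forecaster argued that the four-center geometry would set the barrier. It thought silicon would have to approach O6 while still bound to C4.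

Now the energies. Unless something else is named, an energy here is an electronic energy at ωB97M-V/def2-TZVP on geometries from B3LYP-D3(BJ)/def2-SVP in the gas phase, and a barrier is counted from the reactant at its lowest located minimum. The climb comes to a barrier of 32.5 kcal/mol in electronic energy above the reactant at its lowest located minimum at ωB97M-V/def2-TZVP//B3LYP-D3(BJ)/def2-SVP in the gas phase. On its height, the blind forecast of 34.0 kcal/mol for the barrier in electronic energy above the reactant at its lowest located minimum at ωB97M-V/def2-TZVP//B3LYP-D3(BJ)/def2-SVP in the gas phase was 1.5 kcal/mol too high, which counts as a hit.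

The same saddle point carries other numbers, so I go through the kinds of energy in turn. Zero-point energy comes in with a barrier of 31.3 kcal/mol in electronic energy with zero-point energy above the reactant at its lowest located minimum at ωB97M-V/def2-TZVP//B3LYP-D3(BJ)/def2-SVP in the gas phase. Enthalpy brings a barrier of 31.1 kcal/mol in enthalpy above the reactant at its lowest located minimum at ωB97M-V/def2-TZVP//B3LYP-D3(BJ)/def2-SVP in the gas phase. Free energy brings a barrier of 31.6 kcal/mol in free energy (harmonic, 1 atm) above the reactant at its lowest located minimum at ωB97M-V/def2-TZVP//B3LYP-D3(BJ)/def2-SVP in the gas phase.

The standard state of a free energy for a dissolved species is the reference concentration at which that species' free energy is counted. Changing it and the treatment of the low modes gives a barrier of 31.6 kcal/mol in free energy (low modes after Grimme, 1 M) above the reactant at its lowest located minimum at ωB97M-V/def2-TZVP//B3LYP-D3(BJ)/def2-SVP in the gas phase.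

Turning to the method, on the geometries optimised at B3LYP-D3(BJ)/def2-SVP, the saddle point's and those of the minima on both sides, the barrier in electronic energy above the reactant at its lowest located minimum in the gas phase comes to 34.5 kcal/mol at B3LYP-D3(BJ)/def2-SVP, 34.3 kcal/mol at B3LYP-D3(BJ)/6-31G(d), 33.5 kcal/mol at M06-2X/def2-TZVP, 31.9 kcal/mol at PBE0-D3(BJ)/def2-TZVP and 32.5 kcal/mol at ωB97M-V/def2-TZVP. Set against B3LYP-D3(BJ)/def2-SVP, PBE0-D3(BJ)/def2-TZVP//B3LYP-D3(BJ)/def2-SVP lowers the barrier, counted from the reactant at its lowest located minimum, by 2.6 kcal/mol, both in electronic energy in the gas phase.

Continuum solvent goes last. Going from the gas phase to the SMD (solvation model based on density) continuum model of acetonitrile at B3LYP-D3(BJ)/def2-SVP, in electronic energy, moves the barrier, counted from the reactant at its lowest located minimum, by 0.6 kcal/mol, which counts as about the same.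

Where does the step lead? The path ends with a reaction energy in electronic energy between the minima at the two ends of the path at ωB97M-V/def2-TZVP//B3LYP-D3(BJ)/def2-SVP in the gas phase that comes to -16.3 kcal/mol. Next comes a reaction energy in electronic energy between the separate, relaxed molecules of the two sides at ωB97M-V/def2-TZVP//B3LYP-D3(BJ)/def2-SVP in the gas phase that comes to -15.2 kcal/mol. The blind forecast of -20.0 kcal/mol for the reaction energy in electronic energy between the separate, relaxed molecules of the two sides at ωB97M-V/def2-TZVP//B3LYP-D3(BJ)/def2-SVP in the gas phase was 4.8 kcal/mol too low.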